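The same two starting structures, the dipole `C/[N+:2]([CH2-:1])=[CH:9]/C` and the alkene `C[CH:7]=[CH2:5]`, can combine along four rival paths. In the dipole, N2 stands in the middle, carries a methyl group and bears the positive formal charge; C1 is a methylene end with the negative formal charge, and C9 is the other end, bearing a methyl group of its own. In the alkene, C7 bears the methyl group and C5 is the methylene end. Every path joins the two ends of the dipole to the two alkene carbons, and the reacting atoms form a ring of five atoms. Two new carbon-carbon bonds form in each path. C9-N2 drops to a single bond, and the alkene bond C5-C7 drops to a single bond as well.

The fork lies in the pairing of the ends. One pairing is drawn as `C/[N+:2]([CH2-:1])=[CH:9]/C.C[CH:7]=[CH2:5]>>C[N:2]1[CH2:1][C@H:7](C)[CH2:5][C@H:9]1C`: C9-C5 and C1-C7 form, and the two substituted carbons end up apart in the ring, with C5 between them. The other pairing is drawn as `C/[N+:2]([CH2-:1])=[CH:9]/C.C[CH:7]=[CH2:5]>>C[N:2]1[CH2:1][CH2:5][C@H:7](C)[C@@H:9]1C`: C9-C7 and C1-C5 form, and the two substituted carbons end up bonded to each other. Each pairing then splits once more, by name, into an endo and an exo path, with the methyl group of the alkene as the reference group. Four products result: `C[C@@H]1C[C@@H](C)N(C)C1` from the endo path with the substituted carbons apart, `C[C@H]1C[C@@H](C)N(C)C1` from the exo path with them apart, `C[C@H]1CCN(C)[C@H]1C` from the exo path with them bonded, and `C[C@@H]1[C@@H](C)CCN1C` from the endo path with them bonded.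

How far have the two new bonds come at each transition state? Is one of them ahead of the other? How high is each barrier, and can the four be told apart?

Progress is read from the bond order, and bond orders are Wiberg bond orders in the IAO basis, at B3LYP-D3(BJ)/def2-SVP. Start with the pairing that keeps the substituted carbons apart, in its endo form: C9-C5 has covered 26% of the way to its product bond order at the transition state of the endo substituted carbons apart path, and C1-C7 has covered 26% of the way to its product bond order. Its exo form comes next: C9-C5 has covered 25% of the way to its product bond order at the transition state of the exo substituted carbons apart path, and C1-C7 has covered 24% of the way to its product bond order. The other pairing has its own two new bonds, and in its exo form C9-C7 has covered 25% of the way to its product bond order at the transition state of the exo substituted carbons bonded path, and C1-C5 has covered 26% of the way to its product bond order. Its endo form comes next: C9-C7 has covered 26% of the way to its product bond order at the transition state of the endo substituted carbons bonded path, and C1-C5 has covered 26% of the way to its product bond order.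

With the four structures described, the energies come in. Energies are given in electronic energy at ωB97M-V/def2-TZVP//B3LYP-D3(BJ)/def2-SVP in the gas phase and a barrier is counted from the separated molecules, unless something else is named. Each ring closure has a reaction energy of its own. One path comes to a reaction energy of -71.1 kcal/mol in electronic energy between the separate, relaxed molecules of the two sides at ωB97M-V/def2-TZVP//B3LYP-D3(BJ)/def2-SVP in the gas phase on the endo substituted carbons apart path. A second comes to a reaction energy of -71.3 kcal/mol in electronic energy between the separate, relaxed molecules of the two sides at ωB97M-V/def2-TZVP//B3LYP-D3(BJ)/def2-SVP in the gas phase on the exo substituted carbons apart path. A third has a reaction energy of -70.3 kcal/mol in electronic energy between the separate, relaxed molecules of the two sides at ωB97M-V/def2-TZVP//B3LYP-D3(BJ)/def2-SVP in the gas phase on the exo substituted carbons bonded path. The fourth has a reaction energy of -71.4 kcal/mol in electronic energy between the separate, relaxed molecules of the two sides at ωB97M-V/def2-TZVP//B3LYP-D3(BJ)/def2-SVP in the gas phase on the endo substituted carbons bonded path.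

How high does each barrier stand? In rising order of the barrier in electronic energy above the separated molecules at ωB97M-V/def2-TZVP//B3LYP-D3(BJ)/def2-SVP in the gas phase: the exo substituted carbons apart path, 2.5 kcal/mol, and the endo substituted carbons bonded path, 2.9 kcal/mol, and the exo substituted carbons bonded path, 3.1 kcal/mol, and the endo substituted carbons apart path, 3.4 kcal/mol, about the same. Across the four paths, the calculation finds a range of 0.9 kcal/mol between the lowest and the highest value of the barrier in electronic energy above the separated molecules at ωB97M-V/def2-TZVP//B3LYP-D3(BJ)/def2-SVP in the gas phase in the series. Within the exo name, the barrier in electronic energy above the separated molecules at ωB97M-V/def2-TZVP//B3LYP-D3(BJ)/def2-SVP in the gas phase of the exo substituted carbons apart path and that of the exo substituted carbons bonded path lie 0.6 kcal/mol apart, which counts as about the same. Within the pairing with the substituted carbons apart, the barrier in electronic energy above the separated molecules at ωB97M-V/def2-TZVP//B3LYP-D3(BJ)/def2-SVP in the gas phase of the exo substituted carbons apart path and that of the endo substituted carbons apart path lie 0.9 kcal/mol apart, which counts as about the same. Across both the pairing and the name, the barrier in electronic energy above the separated molecules at ωB97M-V/def2-TZVP//B3LYP-D3(BJ)/def2-SVP in the gas phase of the endo substituted carbons bonded path and that of the exo substituted carbons apart path lie 0.4 kcal/mol apart, which counts as about the same. For these two paths, the exo substituted carbons apart path and the endo substituted carbons bonded path lie too close to name a winner.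

Is one of the two new bonds ahead in any of these structures? C1-C7 and C9-C5 are about equally far along at the transition state of the endo substituted carbons apart path. The balance of the two new bonds there is a synchronicity of 1.00 at the transition state of the endo substituted carbons apart path. C9-C5 and C1-C7 are about equally far along at the transition state of the exo substituted carbons apart path, with a synchronicity of 1.00 at the transition state of the exo substituted carbons apart path. At the transition state of the exo substituted carbons bonded path, C1-C5 and C9-C7 are about equally far along, with a synchronicity of 0.98 at the transition state of the exo substituted carbons bonded path. At the transition state of the endo substituted carbons bonded path, C1-C5 and C9-C7 are about equally far along, with a synchronicity of 0.99 at the transition state of the endo substituted carbons bonded path. And where on the way from the separated molecules do the four saddle points stand? The transition state is early in all four paths.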